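Let us put the step on the board: `CC/[CH:5]=[N+:3](/C)[O-:6].C[C:9](CO)=[CH2:4]>>CC[C@H:5]1[N:3](C)[O:6][CH2:4][C@@:9]1(C)CO`. C5 carries an ethyl group and one hydrogen, and it is double-bonded to N3. N3 carries a methyl group and O6; N3 bears the formal positive charge and O6 the formal negative one. On the other molecule, C9 carries a methyl group and a hydroxymethyl group, and C4 is a methylene end. As drawn, from left to right, this step is a 1,3-dipolar cycloaddition of a nitrone to an alkene.

Reading across the arrow, two bonds form, C5-C9 and O6-C4. C5-N3 drops to a single bond and C9-C4 drops to a single bond. The product on the right is a five-membered ring with its nitrogen and oxygen side by side. We locate the saddle point, of endo shape, and the minima on both sides at B3LYP-D3(BJ)/def2-SVP, and every other level is a single point on those geometries. How high is the barrier, and how far does that number differ from level to level? And what is the reaction energy at each level? The level is B3LYP-D3(BJ)/def2-SVP in the gas phase, the energies are given in electronic energy and a barrier is counted from the separated molecules, unless something else is named.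

We begin with the shifts. What does a single point at B3LYP/6-31G(d) do to the barrier? From B3LYP-D3(BJ)/def2-SVP to B3LYP/6-31G(d)//B3LYP-D3(BJ)/def2-SVP the barrier, counted from the separated molecules, rises by 10.4 kcal/mol; both barriers are in electronic energy in the gas phase. The next level on the board is B3LYP/def2-SVP. From B3LYP-D3(BJ)/def2-SVP to B3LYP/def2-SVP//B3LYP-D3(BJ)/def2-SVP the barrier, counted from the separated molecules, rises by 10.3 kcal/mol; both barriers are in electronic energy in the gas phase. Now we change the functional and keep the basis set, with PBE0-D3(BJ)/def2-SVP. From B3LYP-D3(BJ)/def2-SVP to PBE0-D3(BJ)/def2-SVP//B3LYP-D3(BJ)/def2-SVP the barrier, counted from the separated molecules, moves by 0.8 kcal/mol: the two values count as about the same; both barriers are in electronic energy in the gas phase. Then we change functional and basis set at once, with ωB97M-V/def2-TZVP. From B3LYP-D3(BJ)/def2-SVP to ωB97M-V/def2-TZVP//B3LYP-D3(BJ)/def2-SVP the barrier, counted from the separated molecules, rises by 6.4 kcal/mol; both barriers are in electronic energy in the gas phase. The remaining level on the board is ωB97X-D/def2-TZVP. From B3LYP-D3(BJ)/def2-SVP to ωB97X-D/def2-TZVP//B3LYP-D3(BJ)/def2-SVP the barrier, counted from the separated molecules, rises by 8.4 kcal/mol; both barriers are in electronic energy in the gas phase.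

With the shifts written up, we turn to the barriers themselves, starting from the geometry's own level and keeping the same order of levels. With the saddle point and the minima on both sides kept as optimised at B3LYP-D3(BJ)/def2-SVP, the barrier in electronic energy above the separated molecules in the gas phase comes to 15.2 kcal/mol at B3LYP-D3(BJ)/def2-SVP, 25.6 kcal/mol at B3LYP/6-31G(d), 25.5 kcal/mol at B3LYP/def2-SVP, 14.4 kcal/mol at PBE0-D3(BJ)/def2-SVP, 21.6 kcal/mol at ωB97M-V/def2-TZVP and 23.6 kcal/mol at ωB97X-D/def2-TZVP.

Now the reaction energies, level by level in that order. For the two sides of the step, the calculation gives a -29.8 kcal/mol reaction energy in electronic energy between the separate, relaxed molecules of the two sides at B3LYP-D3(BJ)/def2-SVP in the gas phase. The first single point on those minima yields a -20.7 kcal/mol reaction energy in electronic energy between the separate, relaxed molecules of the two sides at B3LYP/6-31G(d)//B3LYP-D3(BJ)/def2-SVP in the gas phase. Next comes a -19.8 kcal/mol reaction energy in electronic energy between the separate, relaxed molecules of the two sides at B3LYP/def2-SVP//B3LYP-D3(BJ)/def2-SVP in the gas phase. We then write down a -36.8 kcal/mol reaction energy in electronic energy between the separate, relaxed molecules of the two sides at PBE0-D3(BJ)/def2-SVP//B3LYP-D3(BJ)/def2-SVP in the gas phase. Beside that stands a -32.2 kcal/mol reaction energy in electronic energy between the separate, relaxed molecules of the two sides at ωB97M-V/def2-TZVP//B3LYP-D3(BJ)/def2-SVP in the gas phase. The remaining single point yields a -28.8 kcal/mol reaction energy in electronic energy between the separate, relaxed molecules of the two sides at ωB97X-D/def2-TZVP//B3LYP-D3(BJ)/def2-SVP in the gas phase.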